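What can be read off the drawing before any number is asked for? The reactant is `[H]/N=[CH:7]/[C:8](=[N:2]\[H])[CH:5]=[C:3]=[O:4]`. C8 is an imine carbon: it carries a double bond to N2, which bears one hydrogen, a single bond to C5 and a single bond to C7. C7 is the carbon of a second imine group, with one hydrogen of its own and an unlabelled nitrogen that also bears a hydrogen. C5 bears one hydrogen and is joined by a double bond to C3, and C3 is joined by a double bond to O4. The product is `[H]/N=[CH:7]/[C:3](=[O:4])[CH:5]=[C:8]=[NH:2]`. There C7 sits on C3. Two changes are plain from the drawings: C7-C3 forms, and C8-C7 breaks. The bond C5-C3 drops to a single bond, and C8-C5 rises to a double bond. At the transition state the atoms C7, C8, C5 and C3 make up a ring of four.

What would one expect from these structures alone? The forecaster pictured the imine carbon moving across the chain in a single event, and it expected a path without any resting place on the way. The forecaster reasoned that a migrating carbon with its own double bond should be a poor migrating group, and that the carbon next to oxygen should pull it across while the nitrogen could take up electron density. The cost was expected to come out under that of a saturated alkyl shift. The forecaster judged the two sides to be close in energy, so the transition state should sit midway. The forecaster argued that the moving carbon could not come near its new partner without stretching away from the old one, so the two bonds were expected to change in tandem.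

Before any energy can be weighed, its convention has to be known: barriers are counted from the minimum at the reactant end of the path; unless something else is named they are given in electronic energy, in the gas phase, at B3LYP-D3(BJ)/def2-SVP. The same holds for the measure of bonding: by bond order is meant the Wiberg bond order in the IAO basis, by charge the IAO charge.

How is C7 held when it stands between its two partners? In the calculation, 51% into the stretch of the path in which the bonds change, the electronic energy at B3LYP-D3(BJ)/def2-SVP in the gas phase stands at 59.2 kcal/mol above the minimum at the reactant end of the path; C7-C3 is 1.85 Å long (bond order 0.48), C8-C7 is 1.87 Å long (0.49). Where on the path is the saddle point itself? The computed path says that the transition state comes at 53% of the stretch of the path in which the bonds change. On its position, the blind forecast that the transition state would be central holds: judged by how far the bond changes have come, the transition state is central.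

How high is the climb? The path's top corresponds to a barrier in electronic energy above the minimum at the reactant end of the path at B3LYP-D3(BJ)/def2-SVP in the gas phase that comes to 59.2 kcal/mol. A single-point check on the same geometry gives a barrier in electronic energy above the minimum at the reactant end of the path at ωB97M-V/def2-TZVP//B3LYP-D3(BJ)/def2-SVP in the gas phase that comes to 62.7 kcal/mol. Set against that height, the blind forecast of 35.0 kcal/mol for the barrier in electronic energy above the minimum at the reactant end of the path at B3LYP-D3(BJ)/def2-SVP in the gas phase was 24.2 kcal/mol too low.

Which of the two bonds moves ahead of the other? For the one, C7-C3 reaches half of its change at 52% of the stretch of the path in which the bonds change; for the other, C8-C7 reaches half of its change at 50% of that stretch. As for the sequence, the blind forecast that the two bonds would change together along the path is left without a verdict here.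

Does the path rest anywhere between its ends? The forecast that the path would run in one stage holds: the path runs in one stage.

What remains to look at is the product end, where C7 stands beside the carbonyl carbon: 98% into the stretch of the path in which the bonds change, the electronic energy at B3LYP-D3(BJ)/def2-SVP in the gas phase stands at 25.9 kcal/mol above the minimum at the reactant end of the path; C7-C3 is 1.56 Å long (bond order 0.90), C8-C7 is 2.33 Å long (0.04).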